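Which number is the barrier of this step, when one saddle point can be quoted in several ways?

Start with what the drawing shows: `Cc1ccc(/[N:1]=[CH:2]/[CH:3]=[CH:8]\[CH3:7])cc1>>Cc1ccc([NH:1]/[CH:2]=[CH:3]\[CH:8]=[CH2:7])cc1`. N1 carries an aryl ring and is double-bonded to C2. C2 is joined to C3, C3 is double-bonded to C8, and C8 bears the methyl carbon C7, which holds H7. As drawn, H7-N1 forms and H7-C7 breaks. C7-C8 rises to a double bond and C3-C2 rises to a double bond, while C8-C3 drops to a single bond and C2-N1 drops to a single bond.

As drawn, from left to right, this step is a [1,5] sigmatropic shift of hydrogen from a methyl group, cis to the imine carbon and facing the lone pair of nitrogen, to the nitrogen of a 1-azadiene, giving a dienamine.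

What might one expect from these structures alone? The forecaster reasoned that a carbon-hydrogen bond must be stretched considerably before the nitrogen can take over. It expected the nitrogen lone pair to help accept the hydrogen. For the balance of the step, the forecaster argued that imines should generally be more stable than their enamine tautomers. It reasoned that trading the strong carbon-nitrogen double bond for a terminal carbon-carbon double bond would cost energy. The forecaster thought that donation of the nitrogen lone pair into the diene and the aryl ring would repay this only in part. The forecaster concluded that the step should be uphill.

Now let us fix what we are counting. From this point on, here the level is ωB97M-V/def2-TZVP//B3LYP-D3(BJ)/def2-SVP in the gas phase, energies are told in electronic energy and a barrier is measured from the reactant at its lowest located minimum, save where something else is named. On that footing, the calculation arrives at a barrier that comes to 28.7 kcal/mol in electronic energy above the reactant at its lowest located minimum at ωB97M-V/def2-TZVP//B3LYP-D3(BJ)/def2-SVP in the gas phase.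

The blind forecast of 34.0 kcal/mol for the barrier in electronic energy above the reactant at its lowest located minimum at ωB97M-V/def2-TZVP//B3LYP-D3(BJ)/def2-SVP in the gas phase lies 5.3 kcal/mol over the calculated value.

Your question begins with the starting point of the count, and the path has a minimum of its own at its reactant end. Counted from there, the saddle point carries a barrier that comes to 29.0 kcal/mol in electronic energy above the minimum at the reactant end of the path at ωB97M-V/def2-TZVP//B3LYP-D3(BJ)/def2-SVP in the gas phase.

Next, keep the structures fixed and change the method. Level after level on the same structures (the saddle point and the minima on both sides, from B3LYP-D3(BJ)/def2-SVP), the barrier in electronic energy above the reactant at its lowest located minimum in the gas phase reads 25.3 kcal/mol at B3LYP-D3(BJ)/def2-SVP, 30.0 kcal/mol at M06-2X/6-31G(d), 23.3 kcal/mol at PBE0-D3(BJ)/def2-SVP, 24.4 kcal/mol at PBE0-D3(BJ)/def2-TZVP and 28.7 kcal/mol at ωB97M-V/def2-TZVP.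

Each shift can be read against the method that built the geometry. From B3LYP-D3(BJ)/def2-SVP to M06-2X/6-31G(d)//B3LYP-D3(BJ)/def2-SVP the barrier, counted from the reactant at its lowest located minimum, rises by 4.7 kcal/mol; both barriers are in electronic energy in the gas phase. From B3LYP-D3(BJ)/def2-SVP to PBE0-D3(BJ)/def2-SVP//B3LYP-D3(BJ)/def2-SVP the barrier, counted from the reactant at its lowest located minimum, falls by 2.0 kcal/mol; both barriers are in electronic energy in the gas phase. From B3LYP-D3(BJ)/def2-SVP to PBE0-D3(BJ)/def2-TZVP//B3LYP-D3(BJ)/def2-SVP the barrier, counted from the reactant at its lowest located minimum, moves by 0.9 kcal/mol: the two values count as about the same; both barriers are in electronic energy in the gas phase.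

The surrounding medium comes last. The barrier, counted from the reactant at its lowest located minimum, moves by 0.5 kcal/mol on the way from the gas phase into a conductor-like polarizable continuum model of acetonitrile, at B3LYP-D3(BJ)/def2-SVP, in electronic energy: the two values count as about the same, and the barrier, counted from the reactant at its lowest located minimum, moves by 0.4 kcal/mol on the way from the gas phase into the SMD (solvation model based on density) continuum model of acetonitrile, at B3LYP-D3(BJ)/def2-SVP, in electronic energy: the two values count as about the same. The barrier, counted from the reactant at its lowest located minimum, moves by 0.2 kcal/mol on the way from the gas phase into a conductor-like polarizable continuum model of toluene, at B3LYP-D3(BJ)/def2-SVP, in electronic energy: the two values count as about the same, and the barrier, counted from the reactant at its lowest located minimum, moves by 0.1 kcal/mol on the way from the gas phase into the SMD (solvation model based on density) continuum model of toluene, at B3LYP-D3(BJ)/def2-SVP, in electronic energy: the two values count as about the same.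

That leaves the place where the step leads. The step ends with a reaction energy that comes to 0.6 kcal/mol in electronic energy between the reactant and the product, each at its lowest located minimum at ωB97M-V/def2-TZVP//B3LYP-D3(BJ)/def2-SVP in the gas phase. As for that energy, the blind forecast of 5.0 kcal/mol for the reaction energy in electronic energy between the reactant and the product, each at its lowest located minimum at ωB97M-V/def2-TZVP//B3LYP-D3(BJ)/def2-SVP in the gas phase lies 4.4 kcal/mol over the calculated value. The path shows a reaction energy that comes to 1.7 kcal/mol in electronic energy between the minima at the two ends of the path at ωB97M-V/def2-TZVP//B3LYP-D3(BJ)/def2-SVP in the gas phase. Its ends also show a reaction energy that comes to 0.3 kcal/mol in electronic energy between the minima at the two ends of the path at B3LYP-D3(BJ)/def2-SVP in the gas phase.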